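At the reactant end of the path two molecules lie side by side as a complex, with all their bonds as drawn. One is the aldehyde `C[CH:7](C)[CH:6]=O`, in which the carbon C7 carries two methyl groups, one hydrogen and the aldehyde carbon C6. The other is hydroxylamine, `O[NH2:4]`, whose nitrogen N4 carries a hydroxyl group and two hydrogens, one of them H4. The products are propane, `C[CH2:7]C`, and the hydroxy-substituted formamide `O=[CH:6][NH:4]O`.

Comparing the two sides shows what has to happen. C6-N4 forms, and this puts the nitrogen on the aldehyde carbon. C7-C6 breaks, and this frees the isopropyl group. N4-H4 breaks and C7-H4 forms, so the hydrogen passes from nitrogen to the departing carbon. Two bonds form and two break, and the four reacting atoms C6, N4, H4 and C7 make a ring of four atoms at the transition state. The carbonyl oxygen stays on C6 throughout, as does the hydroxyl group on N4.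

What is open from the drawing alone? Where on the path does the top of the hill lie, and how high is it? What do the four bonds look like at that point? Does the hydrogen leave N4 and arrive at C7 in one motion? And where do the atoms stand when the changes are over?

Two conventions are needed for the walk along the path. On the bookkeeping of the bonds, the bond orders are of Wiberg's kind, in the IAO basis and the charges are IAO charges. On the energies, energies are given in electronic energy at B3LYP-D3(BJ)/def2-SVP in the gas phase, unless something else is named, and a barrier is counted from the complex of the two partners.

The place to stop is the saddle point. The thing to look at there is H4 between its two partners, along with the carbon-carbon bond that is being given up. In the calculation, 63% into the stretch of the path in which the bonds change, the electronic energy at B3LYP-D3(BJ)/def2-SVP in the gas phase stands at 66.7 kcal/mol above the complex of the two partners; C7-H4 is 1.47 Å long (bond order 0.29), C6-N4 is 1.56 Å long (0.79), N4-H4 is 1.26 Å long (0.45), C7-C6 is 2.09 Å long (0.41). As for its place, the transition state lies at 63% of the stretch of the path in which the bonds change. By the measure of bond change, judged by how far the bond changes have come, the transition state is central.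

The climb to that point is a barrier in electronic energy above the complex of the two partners at B3LYP-D3(BJ)/def2-SVP in the gas phase that comes to 66.7 kcal/mol. Energies recomputed on the same geometries give a barrier in electronic energy above the complex of the two partners at ωB97M-V/def2-TZVP//B3LYP-D3(BJ)/def2-SVP in the gas phase that comes to 70.9 kcal/mol.

Now the hydrogen. It has one bond to give up and one to make, and the question was whether these two events are separate. The computed path settles this: along the path N4-H4 and C7-H4 change together.

What remains is the far end of the stretch, where propane and the new amide are the things to look for. The points of interest are the distance between C7 and C6, the grip of N4 on C6, and the place of H4. At that end, 100% into the stretch of the path in which the bonds change, the electronic energy at B3LYP-D3(BJ)/def2-SVP in the gas phase stands at 10.1 kcal/mol above the complex of the two partners; C7-H4 is 1.07 Å long (bond order 0.90), C6-N4 is 1.40 Å long (1.13), N4-H4 is 1.92 Å long (0.02), C7-C6 is 2.64 Å long (0.01).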